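`COC(OC)[C@@H:2]([CH2:5][CH:9]=[CH2:7])[CH:3]=[CH2:1]>>COC(OC)/[CH:2]=[CH:3]/[CH2:1][CH2:7][CH:9]=[CH2:5]`

`c1ccc(O[C@H:2]([CH2:5][CH:9]=[CH2:7])[CH:3]=[CH2:1])cc1>>c1ccc(O/[CH:2]=[CH:3]/[CH2:1][CH2:7][CH:9]=[CH2:5])cc1`

The two reactions shown share their class: either one, taken from left to right as drawn, is a Cope rearrangement.

The dimethoxymethyl member and the phenoxy member share the same six labelled carbons and the same changes of bonding among them, and each has one molecule on either side of the arrow, with those carbons in an open chain. On the left-hand side, C2 is a stereocentre that carries a hydrogen, the varied group, a vinyl branch made of C3 and C1, and an allyl branch made of C5, C9 and C7. On the right-hand side stands a chain in the atom sequence C2, C3, C1, C7, C9, C5, with a trans double bond at its C2 end and a terminal double bond at its C5 end. The right-hand side has a new bond, C7-C1, which the left-hand side lacks; C5-C2, present on the left, is gone. C2-C3 rises to a double bond and C9-C5 rises to a double bond, while C7-C9 drops to a single bond and C3-C1 drops to a single bond. The one group changed is the substituent on C2: in the dimethoxymethyl member it is the dimethoxymethyl group, bound through its central carbon, and in the phenoxy member it is the phenoxy group, bound through its oxygen. On each side that group sits on C2, an atom whose bonds change.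

Reactants and products keep the structures optimised at B3LYP-D3(BJ)/def2-SVP, where their harmonic frequencies are computed as well; what is compared throughout is the reaction energy at B3LYP-D3(BJ)/def2-SVP in the gas phase; a reaction energy is, for both members, the difference between the reactant and the product, each at its lowest located minimum, left-hand side subtracted from right-hand side; two reaction energies within 1.0 kcal/mol of each other are too close to call; otherwise the more negative one is named as the lower; a molecule's zero-point-corrected energy takes in, beside the electronic energy, the energy that its harmonic vibrations keep at absolute zero.

Taken in electronic energy, the reaction energy is 1.0 kcal/mol in the dimethoxymethyl member's case and -2.4 kcal/mol in the phenoxy member's; the two differ by 3.4 kcal/mol, with the phenoxy member the lower.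

The dimethoxymethyl member has a reaction energy of 1.0 kcal/mol in the zero-point-corrected energy, the phenoxy member one of -2.2 kcal/mol: the phenoxy member is lower in reaction energy by 3.2 kcal/mol.

The difference, the phenoxy member's reaction energy less the dimethoxymethyl member's, is itself a reaction energy: that of a formal exchange, the phenoxy member's reaction run forwards and the dimethoxymethyl member's run backwards.

The dimethoxymethyl member's reaction energy shifts by 0.0 kcal/mol between electronic energy and the zero-point-corrected energy; the phenoxy member's shifts by +0.2 kcal/mol; that takes the difference from -3.4 kcal/mol to -3.2 kcal/mol: a change of 0.2 kcal/mol.

For 218 pairs from 172 reactions of the class, a reaction energy shifts by 0.4 kcal/mol in the median, a difference by 0.2 kcal/mol (sizes only); eight in ten differences change by 0.4 kcal/mol at most; a lower member can be named in electronic energy in 157 pairs: in the zero-point-corrected energy the same member is lower in 149, the other in none, and the call is too close in 8; this pair is part of that count.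

For one more pair from the class, take the difference as it stands in electronic energy and use that value in the zero-point-corrected energy: eight pairs out of ten stay within 0.4 kcal/mol; the lower member stays the lower in 149 of 157 pairs that can be ranked; single reaction energies are shifted at least twice as much, 0.4 kcal/mol against 0.2 kcal/mol in the median; whether the harmonic treatment is right in itself, these counts do not say.

This pair: a change of 0.2 kcal/mol in the difference, within the 0.4 kcal/mol that covers eight pairs in ten; and the phenoxy member keeps the lower reaction energy from electronic energy to the zero-point-corrected energy.

How often such an estimate holds was counted on some computed cases of the class; for further cases it may hold less often.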